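A student asks: what happens in this step, where a carbon leaves a nitrogen for the oxygen beside it, and how much room must I allow on its barrier?

Start with the groups on the reacting atoms in `C/[N:7]=[N+:1](/[O-:8])[CH2:3]O>>C/[N:7]=[N:1]/[O:8][CH2:3]O`: a hydroxymethyl group and the oxygen O8 both sit on N1, and a methyl group sits on the neighbouring N7.

This step is classed by the bonds that change in it: a carbon-oxygen bond forms and a carbon-nitrogen bond breaks; the other members are steps that start from one molecule, taken from a public data set and computed anew, that share this pattern.

The sorting looks at the changing bonds and at which of them share an atom, at nothing beyond in the molecule; the members hold up to 10 non-hydrogen atoms.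

Take the reactant first, an open chain of atoms. N1 bears a formal positive charge and has three neighbours: N7 through a double bond, and O8 and C3 through single bonds. O8 bears a formal negative charge and is bonded to N1 alone. The molecule is neutral overall, with its two formal charges on adjacent atoms. C3 is a methylene carbon, and its other heavy neighbour is the oxygen of the hydroxyl group. In the step, C3-N1 breaks and C3-O8 forms, and C3 passes from N1 to O8. At the saddle point, C3, N1 and O8 form a ring, and N7 lies outside it. In the product, the new bond C3-O8 gives O8 two single bonds, one to N1 and one to C3. N1 and O8 are now uncharged as drawn, and C3 bears two oxygens.

Electronic energies in the gas phase, barriers from the minimum at the reactant end of the path; both levels on geometries from B3LYP-D3(BJ)/def2-SVP.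

+0.9 kcal/mol: by so much this step's barrier moves from B3LYP/def2-SVP, 47.6 kcal/mol, to B3LYP-D3(BJ)/def2-SVP, 48.5 kcal/mol.

Eight of ten of the 145 steps of its class computed alike show a move between +0.2 kcal/mol and +1.2 kcal/mol, with a median of +0.8 kcal/mol: this step lies inside that span.

Add the class's median to a barrier at B3LYP/def2-SVP: in eight of ten or more of these steps the sum lay within 0.6 kcal/mol of the barrier at B3LYP-D3(BJ)/def2-SVP; on a next step of the class allow for as much.

On this step itself the barrier at B3LYP/def2-SVP lies 0.9 kcal/mol from the one at B3LYP-D3(BJ)/def2-SVP; the median added brings it to 48.4 kcal/mol, 0.1 kcal/mol away: within the allowance.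

The 145 steps counted include this step.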